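What bonds change between the labelled atoms in the reaction `CS[C:8](=[S:6])[O:2][c:7]1cccc(-c2ccc(C#N)cc2)c1>>CS[C:8]([S:6][c:7]1cccc(-c2ccc(C#N)cc2)c1)=[O:2]`, and what barrier does this step have? In the reactant, C8 bears three groups: a methylsulfanyl group, the thione sulfur S6 through a double bond, and the oxygen O2 through a single bond. O2 links C8 to C7, a carbon of a six-membered benzene ring. C7 carries no hydrogen: its neighbours are O2 and two ring carbons, and each of those two ring carbons bears hydrogen. Another benzene ring is attached to the first at the position meta to C7, and this other ring has a cyano group para to the bond between the rings. S6 carries nothing beyond C8 and lies three bonds from C7 along the chain through C8 and O2. As drawn, from left to right, this step is a 1,3 shift of an aryl group from oxygen to sulfur in O-aryl thiono compounds. The bond C7-O2 breaks, and the new bond C7-S6 forms. C8-S6 drops to a single bond, and O2-C8 rises to a double bond. The product is thus a carbonyl compound: C8 bears the doubly bound O2 and the methylsulfanyl group, and S6 now bridges C8 and the ring carbon C7. Gas phase, electronic energies, barriers from the reactant at its lowest located minimum; the geometries come from B3LYP-D3(BJ)/def2-SVP. +0.9 kcal/mol: by so much this step's barrier moves from B3LYP-D3(BJ)/def2-SVP, 40.4 kcal/mol, to ωB97M-V/def2-TZVP, 41.3 kcal/mol. Computed alike, 253 steps of its class show a median move of +1.6 kcal/mol; eight of ten of those steps lie between +1.0 kcal/mol and +2.2 kcal/mol: this step lies under the lower end of that span. Take the barrier at B3LYP-D3(BJ)/def2-SVP of a next step computed alike and add the median of its class; the barrier at ωB97M-V/def2-TZVP should lie within 0.6 kcal/mol of that: the sum lay that near in eight of ten or more of the steps counted. Taken as it is, this step's barrier at B3LYP-D3(BJ)/def2-SVP misses the one at ωB97M-V/def2-TZVP by 0.9 kcal/mol; the sum comes to 42.0 kcal/mol with the median, 0.7 kcal/mol away: outside the allowance. The 253 steps counted include this step.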